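`O=[C:7]1[CH2:3][C@@H:8](C(F)(F)F)[O:9]1`

Student: Which bonds have to be made and broken in this reaction, starting from C3-C8 and O9-C7?

Tutor: Take the labelled reaction: `O=[C:7]1[CH2:3][C@@H:8](C(F)(F)F)[O:9]1>>O=[C:7]=[CH2:3].FC(F)(F)[CH:8]=[O:9]`. The step drawn here, read from left to right, is a [2+2] cycloreversion of a beta-lactone to a ketene and a carbonyl compound. C3-C8 and O9-C7 both break, and they share no atom. No bond forms between atoms that were unbonded in the reactant.

Let us take the reactant slowly. `O=[C:7]1[CH2:3][C@@H:8](C(F)(F)F)[O:9]1` holds a ring of four atoms, which reads round as C7, C3, C8 and O9, with O9 joined back to C7. C7 is the carbonyl carbon of the lactone: it bears an oxygen outside the ring by a double bond and has single bonds to C3 and O9. C3 is a methylene carbon with two hydrogens. C8 is the stereocentre of the molecule, and it bears a hydrogen, the trifluoromethyl group, C3 and O9. O9 is the ring oxygen, held by single bonds to C7 and C8.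

Cut the ring at C3-C8 and O9-C7 and two fragments remain, one with C3 and C7, the other with C8 and O9. The first is the ketene `[CH2:3]=[C:7]=O`, where C3-C7 rises to a double bond. C7 now carries two double bonds, one to its oxygen and one to C3, and C3 is a methylene end. The second is trifluoroacetaldehyde `[O:9]=[CH:8]C(F)(F)F`, where C8-O9 rises to a double bond. C8 now bears a hydrogen, the trifluoromethyl group and O9, and the stereocentre is gone.

Counted from the reactant at its lowest located minimum; in this class one molecule passes through the saddle point; all at B3LYP-D3(BJ)/def2-SVP, geometries and harmonic frequencies too, as an ideal gas at 298.15 K and 1 atm. Added here are the changes in zero-point energy and thermal enthalpy and the entropy term, which is minus the temperature times the change in entropy. In electronic energy 56.9 kcal/mol, in free energy 53.0 kcal/mol: this reaction's correction comes to -3.9 kcal/mol. By itself the entropy term is -1.1 kcal/mol: on one molecule's way to the saddle point, translation and nearly all rotation stay as they were. 166 reactions counted for the class: a median correction of -3.4 kcal/mol, four in five between -4.2 kcal/mol and -2.7 kcal/mol; here it lies inside that range. Among these reactions a correction of -3.4 kcal/mol brought the electronic barrier to the one in free energy, within a margin of 0.8 kcal/mol, in at least four cases in five. 56.9 kcal/mol less 3.4 kcal/mol leaves 53.5 kcal/mol; computed: 53.0 kcal/mol; the gap, 0.5 kcal/mol, lies inside the margin.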